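The bonds to be made and broken are named in the labels of `CC(=O)OC[SiH2:7][C:5](C)=[O:1]>>CC(=O)OC[SiH2:7][O:1][C:5]C`: Si7-O1 forms and Si7-C5 breaks. The step drawn here, read from left to right, is a 1,2-shift of silicon from carbon to oxygen in an acylsilane. The reactant is an open chain with no ring and no formal charge. Its silicon atom, Si7, has four neighbours: two hydrogens, a methylene carbon and the acyl carbon C5. C5 bears a methyl group and is double-bonded to O1, and O1 has no other neighbour. Si7 and O1 are therefore linked through C5 alone, with no direct bond between them. The methylene carbon on silicon carries the single-bonded oxygen of an acetate ester. That ester has a carbonyl group of its own, so the reactant holds two carbon-oxygen double bonds, but the ester atoms carry no labels and none of their bonds stands among those that change. The labelled carbonyl group is the one attached directly to silicon. There are no hydrogens on C5 or on O1, and none of the hydrogens takes part in the change as drawn. In the product, the new bond is Si7-O1, and C5-O1 drops to a single bond. O1 now bridges Si7 and C5. Si7 keeps four neighbours, with O1 in the place of C5. C5 bears just two groups, its methyl group and O1, which makes it a carbene carbon as drawn, again with no formal charge. The product is an isomer of the reactant. Gas phase, electronic energies, barriers from the reactant at its lowest located minimum; the geometries come from B3LYP-D3(BJ)/def2-SVP. At B3LYP-D3(BJ)/def2-SVP this step's barrier is 36.0 kcal/mol, at B3LYP-D3(BJ)/def2-TZVP 33.2 kcal/mol: a move by -2.8 kcal/mol. That move has a median of -3.6 kcal/mol in its class (81 steps computed alike) and runs from -4.1 kcal/mol to -3.2 kcal/mol in eight of ten: this step lies over the upper end of that span. In eight of ten or more of these steps the class's median, added to the barrier at B3LYP-D3(BJ)/def2-SVP, gave the barrier at B3LYP-D3(BJ)/def2-TZVP to within 0.5 kcal/mol: on a next step of the class computed alike allow for that much. For this step the sum is 32.4 kcal/mol and the barrier at B3LYP-D3(BJ)/def2-TZVP 33.2 kcal/mol: 0.8 kcal/mol apart, outside the allowance; taken as it is, the barrier at B3LYP-D3(BJ)/def2-SVP misses that at B3LYP-D3(BJ)/def2-TZVP by 2.8 kcal/mol; this step is one of the 81 steps counted.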